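Good morning, everyone; here is the reaction for today: `N#CC[N:1]=[N+:4]=[N-:7].CNC(=O)[CH:5]=[CH2:9]>>CNC(=O)[C@H:5]1[N:1](CC#N)[N:4]=[N:7][CH2:9]1`. Which bonds have to be made, and which broken? Two bonds form, N1-C5 and N7-C9. Nothing breaks outright, as drawn: N1-N4 drops to a single bond, and C5-C9 drops to a single bond. What about N4-N7? You see it drawn as a double bond on both sides of the arrow, so the drawing alone tells you nothing about it.

Now look at what each molecule brings. The azide brings three atoms in a row: N1, which carries the cyanomethyl group, then N4 with its formal plus charge, then N7 with its formal minus charge. The alkene brings two atoms: C5, which carries the amide group, and C9, the methylene end. What do three atoms and two atoms make when they join at both ends? The product has a ring of five atoms, running N1, N4, N7, C9, C5 and back to N1. Both formal charges are gone there: N4 and N7 are neutral and joined by their double bond, and N1 is a ring nitrogen with three single bonds.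

Which end goes where? The substituted nitrogen N1 meets the substituted carbon C5, and the unsubstituted N7 meets C9. You therefore find the cyanomethyl group and the amide group on neighbouring ring atoms in the product. C5 has become a stereocentre, with a hydrogen, the amide group, N1 and C9 around it, and the product is drawn with one configuration.

All of this is one step, with the saddle point between the reactants and the product. At that saddle point the reacting atoms form a ring of five atoms, and the amide carbonyl group is s-trans to the reacting C5-C9 double bond. What does it cost to get there?

Energies are electronic, at B3LYP-D3(BJ)/def2-SVP; the barrier is counted from the complex of the two partners; each number in a solvent rests on single points at the gas-phase geometries and is set against the gas phase; 0.5 kcal/mol or less counts as about the same. For this ring closure the calculation gives a barrier of 17.1 kcal/mol in the gas phase. Acetonitrile lowers the barrier by 0.6 kcal/mol in the conductor-like model and lowers it by 1.1 kcal/mol in SMD. Toluene lowers the barrier by 0.3 kcal/mol in the conductor-like model and lowers it by 0.8 kcal/mol in SMD: the first counts as about the same as in the gas phase. Acetonitrile and toluene leave the barrier about where the other does, 0.3 kcal/mol apart, both in the conductor-like model. Charges are IAO charges. The labelled atoms are N1, N4 and N7 of the azide and C5 and C9 of the alkene, and at them N1-C5 and N7-C9 form, N1-N4 and C5-C9 drop to single bonds, and N4-N7 stands as a double bond in both drawings. Signs aside, the labelled atoms bear 0.27 e less charge at the transition state than at the reactant end of the path. Take 100 steps computed alike whose labelled atoms bear over 0.10 e less charge, signs aside, at the transition state: acetonitrile in the conductor-like model lowers the barrier in 31 of them, leaves it about the same in 36 and raises it in 33; this step is among the 31 with the lower barrier; in SMD acetonitrile lowers this step's barrier.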